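The diazo compound `CC(=O)[CH:7]=[N+:5]=[N-:8]` carries an acetyl group and one hydrogen on its carbon C7, and the nitrile `[N:3]#[C:4]S(=O)(=O)c1ccc(Cl)cc1` carries a para-chlorophenylsulfonyl group on its carbon C4. The reaction as drawn is `CC(=O)[CH:7]=[N+:5]=[N-:8].O=S(=O)(c1ccc(Cl)cc1)[C:4]#[N:3]>>CC(=O)[C@@H:7]1[N:5]=[N:8][N:3]=[C:4]1S(=O)(=O)c1ccc(Cl)cc1`. As drawn, from left to right, this step is a 1,3-dipolar cycloaddition of a diazo compound to a nitrile. In the diazo compound the reacting atoms run C7, N5, N8: C7 is doubly bonded to N5, which carries the formal positive charge, and N5 is doubly bonded to N8, which carries the formal negative charge and has no other neighbour. The acetyl group joins C7 through its carbonyl carbon, and its carbon-oxygen double bond stands next to the reacting carbon. In the nitrile the reacting atoms are C4 and N3, joined by a triple bond. N3 has no other neighbour, and the sulfur of the sulfonyl group is the one other neighbour of C4. That sulfur bears two oxygens and the aromatic ring, whose chlorine stands para to the sulfur. The acetyl group, the sulfur-oxygen bonds and the aromatic ring keep their connections in the reaction as drawn. Two bonds form between the two molecules: C7-C4 joins the two carbons, and N8-N3 joins the two nitrogens. C7-N5 drops to a single bond, and C4-N3 drops to a double bond. The product `CC(=O)[C@@H:7]1[N:5]=[N:8][N:3]=[C:4]1S(=O)(=O)c1ccc(Cl)cc1` holds a new five-membered ring of two carbons and three nitrogens, and its drawn structure carries zero formal charges. In that ring C4 bears the sulfonyl group, and C7 bears the hydrogen and the acetyl group and is a stereocentre.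

Barriers from the separated molecules, in electronic energy, in the gas phase, on geometries optimised at B3LYP-D3(BJ)/def2-SVP. The barrier of this step: 5.7 kcal/mol at B3LYP-D3(BJ)/def2-SVP; 12.7 kcal/mol at B3LYP-D3(BJ)/def2-TZVP; the move, +7.0 kcal/mol. Its class, 44 steps computed alike, has a median of +3.0 kcal/mol for that change, with eight of ten from +2.3 kcal/mol to +5.6 kcal/mol: this step lies over the upper end of that span. In eight of ten or more of these steps the class's median, added to the barrier at B3LYP-D3(BJ)/def2-SVP, gave the barrier at B3LYP-D3(BJ)/def2-TZVP to within 2.6 kcal/mol: on a next step of the class computed alike allow for that much. For this step the sum is 8.7 kcal/mol and the barrier at B3LYP-D3(BJ)/def2-TZVP 12.7 kcal/mol: 4.0 kcal/mol apart, outside the allowance; taken as it is, the barrier at B3LYP-D3(BJ)/def2-SVP misses that at B3LYP-D3(BJ)/def2-TZVP by 7.0 kcal/mol; this step is itself among the 44 steps counted.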